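I start with the ring as drawn in `C=[c:9]1[c:3](=O)[nH][nH:8][c:1]1=C`. It has five members: C9, C3, a nitrogen with its hydrogen, N8 with its hydrogen, and C1. C3 carries the carbonyl oxygen. C9 and C1 each carry a methylene end outside the ring. C9 and C1 are direct neighbours. N8 sits beside C1, and C3 sits beside C9.

Now the products, `C=[C:9]=[C:1]=C` and `O=[C:3]1N[NH:8]1`. The four carbons leave as one chain. The carbonyl carbon and the two nitrogens leave as a ring of three atoms. So I list the bonds. C3-C9 breaks. N8-C1 breaks. N8-C3 forms, and that closes the small ring. I commit to that list.

At the saddle point the reacting atoms C1, C9, C3 and N8 form a ring of four atoms.

The geometries come from B3LYP-D3(BJ)/def2-SVP: the saddle point and the minima on both sides. Every other level is a single point on those geometries.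

What do I still want to know? How high is the barrier at the geometry's own level? What does the dispersion term do to it? How much does the number move at the third level?

A convention comes before any energy: unless something else is named, an energy here is an electronic energy at B3LYP-D3(BJ)/def2-SVP in the gas phase, and a barrier is counted from the minimum at the reactant end of the path.

For the climb out of the five-membered ring I get a 119.5 kcal/mol barrier in electronic energy above the minimum at the reactant end of the path at B3LYP-D3(BJ)/def2-SVP in the gas phase. The end points are linked by a reaction energy in electronic energy between the minima at the two ends of the path at B3LYP-D3(BJ)/def2-SVP in the gas phase that comes to 80.1 kcal/mol.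

Next I take the dispersion term away. That leaves a 118.9 kcal/mol barrier in electronic energy above the minimum at the reactant end of the path at B3LYP/def2-SVP//B3LYP-D3(BJ)/def2-SVP in the gas phase. Set side by side, at B3LYP-D3(BJ)/def2-SVP, in electronic energy, the D3(BJ) dispersion term moves the barrier, counted from the minimum at the reactant end of the path, by 0.6 kcal/mol, which counts as about the same. The end points now give a reaction energy in electronic energy between the minima at the two ends of the path at B3LYP/def2-SVP//B3LYP-D3(BJ)/def2-SVP in the gas phase that comes to 78.2 kcal/mol.

Then the third level. The single points yield a 121.1 kcal/mol barrier in electronic energy above the minimum at the reactant end of the path at ωB97M-V/def2-TZVP//B3LYP-D3(BJ)/def2-SVP in the gas phase, and with it goes a reaction energy in electronic energy between the minima at the two ends of the path at ωB97M-V/def2-TZVP//B3LYP-D3(BJ)/def2-SVP in the gas phase that comes to 78.2 kcal/mol. Against the geometry's own level, in electronic energy in the gas phase, the change from B3LYP-D3(BJ)/def2-SVP to ωB97M-V/def2-TZVP//B3LYP-D3(BJ)/def2-SVP raises the barrier, counted from the minimum at the reactant end of the path, by 1.6 kcal/mol.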